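Which groups sit on and next to the reacting atoms of this reaction, `N[C:3](N)([C-:6]=[NH2+:2])[C:1](=O)O>>N[C:3](N)=[C:6]([C:1](=O)O)[NH2:2]`?

What changes in this step is this: a carbon-carbon bond forms, a carbon-carbon bond breaks, a carbon-carbon single bond becomes a double bond and a carbon-nitrogen double bond becomes a single bond; the class of this step holds steps that start from one molecule, taken from a public data set and computed anew, that share one pattern of such changes with it. For the class it counts which bonds change and which of them share an atom, nothing else in the molecule; no member has more than 9 non-hydrogen atoms.

What surrounds C3 and C6 in the reactant? C3 is a saturated carbon with four neighbours: two amino groups, the carboxylic acid carbon C1, and C6. C6 carries a formal negative charge and no hydrogen. It is double-bonded to N2, which holds two hydrogens and a formal positive charge. The molecule as a whole is neutral, with the two opposite charges on neighbouring atoms.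

Which bonds change between these atoms? C1-C3 breaks and the new bond C1-C6 forms, and with that the carboxylic acid group passes from C3 to the neighbouring C6. C6-C3 rises to a double bond, and C6-N2 drops to a single bond.

What do the reacting atoms form at the saddle point? C1, C3 and C6 form a ring of three atoms there, and N2 lies outside it.

What is new in the product? C6 now bears the carboxylic acid group beside N2, an amino group without a charge, and C3 bears the two amino groups and the double bond to C6. The formal charges are gone.

Measured from the minimum at the reactant end of the path, the two barriers share one level, B3LYP-D3(BJ)/def2-SVP in the gas phase, which also gave geometries and harmonic frequencies; in this class one molecule passes through the saddle point. A barrier with zero-point energy is the electronic barrier plus the change in the energy that vibrations retain at absolute zero. This step has an electronic barrier of 17.1 kcal/mol; with zero-point energy it stands at 15.6 kcal/mol: a correction of -1.5 kcal/mol. Counted over 114 of the class's steps, the correction has a median of -1.7 kcal/mol; the middle four fifths reach from -2.2 kcal/mol to -1.3 kcal/mol; the step told here lies inside that range. With 1.7 kcal/mol taken off, the electronic barrier met the barrier with zero-point energy within 0.5 kcal/mol in at least four of five counted steps; the same serves for a further step of the class. 17.1 kcal/mol less 1.7 kcal/mol leaves 15.4 kcal/mol; computed: 15.6 kcal/mol; the gap, 0.2 kcal/mol, lies inside the margin.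

How often such an estimate holds was counted on some computed cases of the class; for further cases it may hold less often.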